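`c1ccc([C:8]#[N+:3][N-:5][C:4](C2CC2)=[CH2:9])cc1`

A phenyl ring sits on C8 and a cyclopropyl ring sits on C4 in the reaction `c1ccc([C:8]#[N+:3][N-:5][C:4](C2CC2)=[CH2:9])cc1>>c1ccc([C:8]2=[N:3][N:5]=[C:4](C3CC3)[CH2:9]2)cc1`. The step drawn here, read from left to right, is a 1,5-electrocyclisation of an N-vinyl nitrile imine. The reactant is an open chain of five atoms, C8, N3, N5, C4 and C9, whose only substituents are the two rings and the two hydrogens on C9. C8, N3 and N5 make up the nitrile imine unit: C8 carries the phenyl ring and is joined to N3 by a triple bond, N3 bears the formal positive charge, and N5 bears the formal negative charge. C4 and C9 make up the vinyl unit on N5: C4 carries the cyclopropyl ring, and C9 is a methylene end joined to C4 by a double bond. The two ends of the chain, C8 and C9, stand unbonded in the reactant. One bond forms in this step, C8-C9, and no bond breaks. C4-C9 drops to a single bond, and N5-C4 rises to a double bond. C8-N3, a triple bond in the reactant, is a double bond in the product. N5-N3 is drawn as a single bond on both sides of the arrow. The phenyl ring and the cyclopropyl ring keep their bonds to C8 and C4 throughout, and reactant and product are isomers. New in the product is an uncharged five-membered ring of three carbons and two adjacent nitrogens, in which C9 is a methylene group between C4 and C8. B3LYP-D3(BJ)/def2-SVP, gas phase, for energies, geometries and harmonic frequencies alike; in this class one molecule passes through the saddle point, and both barriers count from the reactant at its lowest located minimum. Vibrations keep half a quantum each even at absolute zero: the zero-point energy; its change on the way to the saddle point goes into the barrier. 16.5 kcal/mol in electronic energy, 15.9 kcal/mol with zero-point energy: a correction of -0.6 kcal/mol. Over 99 counted reactions of the class: a median of -0.7 kcal/mol, -0.8 kcal/mol to -0.5 kcal/mol for four in five. Among these reactions a correction of -0.7 kcal/mol brought the electronic barrier to the one with zero-point energy, within a margin of 0.2 kcal/mol, in at least four cases in five. What the median correction gives here, 15.8 kcal/mol, misses the computed 15.9 kcal/mol by 0.1 kcal/mol: inside the margin.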